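`CC(C)[CH2:4][C:3][O:8]C`

Read straight off the drawing: a methoxy group sits on C3 through O8, an isopropyl group sits on C4, and C3 and C4 are directly joined. The reaction as labelled is `CC(C)[CH2:4][C:3][O:8]C>>CC(C)/[CH:4]=[CH:3]\[O:8]C`. The step drawn here, read from left to right, is a 1,2-shift of hydrogen in a singlet carbene.

The left-hand molecule is an open chain with six carbons and one oxygen, and it carries no formal charge. C3 is the carbene carbon. It has two bonds as drawn, one to O8 and one to C4, and those are all it has. O8 links C3 to a methyl group. C4 is a methylene carbon: besides C3, it holds H4, a second hydrogen that has no label, and the branching carbon of the isopropyl group. That branching carbon holds one hydrogen and two methyl groups, and it lies outside the set of named atoms.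

Now the bonds. H4 is the atom that changes places between the two neighbouring carbons. H4-C4 breaks and H4-C3 forms in the same step, and C4-C3 rises to a double bond. Nothing enters or leaves, so the two drawn molecules are isomers.

What is new on the right is that double bond between C4 and C3, and a hydrogen on C3. C3 now bears the former H4 and the methoxy group, while C4 bears one hydrogen and the isopropyl group. The methoxy and isopropyl groups are drawn on the same side of the double bond.

On geometries from B3LYP-D3(BJ)/def2-SVP throughout: electronic energies in the gas phase, with barriers from the reactant at its lowest located minimum. This step's barrier reads 20.0 kcal/mol at B3LYP/def2-SVP and 20.3 kcal/mol at B3LYP-D3(BJ)/def2-SVP, a move by +0.3 kcal/mol. The 117 steps of its class computed alike show +0.3 kcal/mol in the median for that change, eight of ten between 0.0 kcal/mol and +1.3 kcal/mol: this step lies inside that span. Between B3LYP/def2-SVP and B3LYP-D3(BJ)/def2-SVP the class's median move is small, +0.3 kcal/mol: on a next step of this class computed alike it is the allowance that counts: 1.0 kcal/mol around the barrier at B3LYP/def2-SVP with the median added, as in eight of ten or more of these steps. For this step too the sum came within the allowance: 20.3 kcal/mol, 0.0 kcal/mol from its barrier at B3LYP-D3(BJ)/def2-SVP; without the median added the miss is 0.3 kcal/mol; this step is itself among the 117 steps counted.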